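`C[C:1](C)=[S+:7][O-:6].CCOC(=O)[C:4]#[CH:5]`

C1 carries two methyl groups and is doubly bonded to S7, which bears O6, with a formal positive charge on S7 and a formal negative charge on O6. In the other partner, C4 carries the ester group and is triply bonded to C5, which carries a hydrogen atom. The step joins these two molecules: `C[C:1](C)=[S+:7][O-:6].CCOC(=O)[C:4]#[CH:5]>>CCOC(=O)[C:4]1=[CH:5][C:1](C)(C)[S:7][O:6]1`. The step drawn here, read from left to right, is a 1,3-dipolar cycloaddition of a sulfine (a thiocarbonyl oxide) to an alkyne. C1-C5 and O6-C4 form in the same step, C1-S7 drops to a single bond and C5-C4 drops to a double bond. The product ring holds five atoms: C1, S7, O6, C4 and C5.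

From the structures alone, the forecaster reasoned that O6 would be the nucleophilic end of the dipole and C1 the electrophilic end. It reasoned that the ester group would polarise the triple bond and make C5 the better acceptor for a nucleophilic partner. The forecaster concluded that the drawn pairing of O6 with C4 would be the less favoured electronic match and would profit less from charge complementarity. The forecaster thought that the two methyl groups on C1 would stabilise the sulfine and raise the barrier slightly. The forecaster expected a clearly exothermic step, since the high-energy pi systems of sulfine and alkyne would be traded for sigma bonds. It judged the sulfur-oxygen single bond of the ring to be a weak one.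

How high is the barrier? Unless something else is named, an energy here is an electronic energy at ωB97M-V/def2-TZVP on geometries from B3LYP-D3(BJ)/def2-SVP in the gas phase, and a barrier is counted from the separated molecules. The calculation finds a 21.3 kcal/mol barrier in electronic energy above the separated molecules at ωB97M-V/def2-TZVP//B3LYP-D3(BJ)/def2-SVP in the gas phase. The blind forecast of 18.0 kcal/mol for the barrier in electronic energy above the separated molecules at ωB97M-V/def2-TZVP//B3LYP-D3(BJ)/def2-SVP in the gas phase lies 3.3 kcal/mol under the calculated value.

A second count of the same saddle point gives a 26.8 kcal/mol barrier in electronic energy above the complex of the two partners at ωB97M-V/def2-TZVP//B3LYP-D3(BJ)/def2-SVP in the gas phase. The distance between the two zeros can be read at the level of the geometries. Counted from the complex of the two partners the barrier in electronic energy at B3LYP-D3(BJ)/def2-SVP in the gas phase is 8.6 kcal/mol higher than counted from the separated molecules. The depth of the complex is no sharp number here: in a double-zeta basis close partners borrow each other's basis functions, and that lowers both the complex and the transition state by a few kcal/mol against the separated molecules.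

The next thing to vary is the level of theory. With the geometries kept, on the geometries optimised at B3LYP-D3(BJ)/def2-SVP, the saddle point's and those of the minima on both sides, the barrier in electronic energy above the separated molecules in the gas phase comes to 10.5 kcal/mol at B3LYP-D3(BJ)/def2-SVP, 14.1 kcal/mol at M06-2X/6-31G(d), 21.9 kcal/mol at M06-2X/def2-TZVP, 9.8 kcal/mol at PBE0-D3(BJ)/def2-SVP and 21.3 kcal/mol at ωB97M-V/def2-TZVP. Measured against the level of the geometries, going from B3LYP-D3(BJ)/def2-SVP to M06-2X/6-31G(d)//B3LYP-D3(BJ)/def2-SVP, in electronic energy in the gas phase, raises the barrier, counted from the separated molecules, by 3.6 kcal/mol. Going from B3LYP-D3(BJ)/def2-SVP to M06-2X/def2-TZVP//B3LYP-D3(BJ)/def2-SVP, in electronic energy in the gas phase, raises the barrier, counted from the separated molecules, by 11.4 kcal/mol. Going from B3LYP-D3(BJ)/def2-SVP to PBE0-D3(BJ)/def2-SVP//B3LYP-D3(BJ)/def2-SVP, in electronic energy in the gas phase, moves the barrier, counted from the separated molecules, by 0.7 kcal/mol, which counts as about the same.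

The continuum media come last. Going from the gas phase to a conductor-like polarizable continuum model of acetonitrile at B3LYP-D3(BJ)/def2-SVP, in electronic energy, raises the barrier, counted from the separated molecules, by 1.7 kcal/mol, and going from the gas phase to the SMD (solvation model based on density) continuum model of acetonitrile at B3LYP-D3(BJ)/def2-SVP, in electronic energy, raises the barrier, counted from the separated molecules, by 1.1 kcal/mol. Going from the gas phase to a conductor-like polarizable continuum model of toluene at B3LYP-D3(BJ)/def2-SVP, in electronic energy, raises the barrier, counted from the separated molecules, by 1.1 kcal/mol, and going from the gas phase to the SMD (solvation model based on density) continuum model of toluene at B3LYP-D3(BJ)/def2-SVP, in electronic energy, moves the barrier, counted from the separated molecules, by 0.9 kcal/mol, which counts as about the same.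

The step leads to the ring `CCOC(=O)C1=CC(C)(C)SO1`. The path shows a -54.1 kcal/mol reaction energy in electronic energy between the minima at the two ends of the path at B3LYP-D3(BJ)/def2-SVP in the gas phase. The path also shows a -46.3 kcal/mol reaction energy in electronic energy between the minima at the two ends of the path at ωB97M-V/def2-TZVP//B3LYP-D3(BJ)/def2-SVP in the gas phase. The step has a -51.7 kcal/mol reaction energy in electronic energy between the separate, relaxed molecules of the two sides at ωB97M-V/def2-TZVP//B3LYP-D3(BJ)/def2-SVP in the gas phase. The blind forecast of -31.0 kcal/mol for the reaction energy in electronic energy between the separate, relaxed molecules of the two sides at ωB97M-V/def2-TZVP//B3LYP-D3(BJ)/def2-SVP in the gas phase lies 20.7 kcal/mol over the calculated value.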